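Student: In `C[CH:6]([N:3]=[C:8]=O)[C:4](=O)O>>C[CH:6]1[C:8](=O)[N:3]1[C:4](=O)O`, what does it take to make C6-C8 and C4-N3 and to break C6-C4, and what barrier does the calculation give for that?

Tutor: In this step a carbon-carbon bond forms, a carbon-nitrogen bond forms, a carbon-carbon bond breaks and a carbon-nitrogen double bond becomes a single bond; the steps of its class, steps that start from one molecule, taken from a public data set and computed anew, all share this pattern of bonds between the same elements. The sorting looks at the changing bonds and at which of them share an atom, at nothing beyond in the molecule; the members hold up to 10 non-hydrogen atoms.

Start with the reactant, a small carboxylic acid that carries an isocyanate group. C6 is its central carbon: it bears a methyl group and a hydrogen, and it is bonded to C4, the carbon of the carboxylic acid group, and to N3, the nitrogen of the isocyanate group. N3 is double-bonded to C8, and C8 is double-bonded to its oxygen. C4 bears a carbonyl oxygen and a hydroxyl group. The bonds to make are C6-C8 and C4-N3. The bond to break is C6-C4, which links the acid carbon to the central carbon. N3-C8 drops to a single bond. At the saddle point the reacting atoms C6, C8, N3 and C4 form a ring of four atoms. What is new in the product is a three-membered ring of C6, C8 and N3, a ring amide: C8 is its carbonyl carbon, and N3 now carries the carboxylic acid group.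

Both barriers are electronic energies in the gas phase, counted from the minimum at the reactant end of the path, on geometries from B3LYP-D3(BJ)/def2-SVP. -0.1 kcal/mol: by so much this step's barrier moves from B3LYP/def2-SVP, 92.4 kcal/mol, to B3LYP-D3(BJ)/def2-SVP, 92.3 kcal/mol. The class's own record, 101 steps computed alike: a median move of -0.6 kcal/mol, eight of ten from -1.7 kcal/mol to 0.0 kcal/mol: this step lies inside that span. The class moves by -0.6 kcal/mol in the median, by less than its allowance; on a single step the median may help or not; for a next step of this class computed alike, add the class's median to its barrier at B3LYP/def2-SVP and allow 1.1 kcal/mol either way for the barrier at B3LYP-D3(BJ)/def2-SVP: in the class itself that held for eight of ten or more of the steps. With nothing added this step's barriers at B3LYP/def2-SVP and at B3LYP-D3(BJ)/def2-SVP lie 0.1 kcal/mol apart; the class's median added gives a sum of 91.8 kcal/mol, 0.5 kcal/mol away: within the allowance; for this one step adding the median widens the miss. This step belongs to the 101 steps counted.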